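The reactant `C[CH:1]1[NH:7][C:9](=O)[O:4]1` is a ring of four atoms. C1 carries a methyl group and a hydrogen, and it is bonded to the ring oxygen O4 on one side and to the ring nitrogen N7 on the other. N7 carries a hydrogen. Between O4 and N7 sits C9, which bears a carbonyl oxygen outside the ring.

Which bonds must change can be read from the products `[H]/[N:7]=[CH:1]\C` and `O=[C:9]=[O:4]`. N7-C9 breaks and C1-O4 breaks. C1-N7 rises to a double bond, and C9-O4 rises to a double bond. The reacting atoms form a ring of four atoms at the saddle point.

What would one expect from the structures alone? The forecaster reasoned that cleaving two single bonds across four centres should be costly, and it expected the release of a very stable small molecule to ease that cost. The forecaster argued that the lone pair on N7 would push toward C1 as the bond to O4 stretches, so that C1-O4 should give way first. It reasoned that the opposite sequence would leave a far less comfortable separation of charge. The methyl group on C1 was expected to support the same sequence. The forecaster pictured one bond as essentially gone before the other would start to depart, so it expected two stages over one saddle. Weighing the driving force against the cost of the first cleavage, it expected a central transition state.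

Two conventions come before the numbers. For the energies, barriers are counted from the minimum at the reactant end of the path; unless something else is named they are given in electronic energy, in the gas phase, at B3LYP-D3(BJ)/def2-SVP. For the bonds, the bond orders are of Wiberg's kind, in the IAO basis.

Where do the two ring bonds stand near the start of the stretch? Look at the ring oxygen and its distance from C1: 2% into the stretch of the path in which the bonds change, the electronic energy at B3LYP-D3(BJ)/def2-SVP in the gas phase stands at 11.5 kcal/mol above the minimum at the reactant end of the path; N7-C9 is 1.40 Å long (bond order 1.05), C1-O4 is 1.59 Å long (0.84).

How high is the climb? The path passes over a 30.9 kcal/mol barrier in electronic energy above the minimum at the reactant end of the path at B3LYP-D3(BJ)/def2-SVP in the gas phase. A single-point energy on the same geometries gives a 33.8 kcal/mol barrier in electronic energy above the minimum at the reactant end of the path at ωB97M-V/def2-TZVP//B3LYP-D3(BJ)/def2-SVP in the gas phase. On the height, the blind forecast of 33.0 kcal/mol for the barrier in electronic energy above the minimum at the reactant end of the path at B3LYP-D3(BJ)/def2-SVP in the gas phase was 2.1 kcal/mol too high.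

Where on the path does the saddle point lie? The transition state lies at 42% of the stretch of the path in which the bonds change. The blind forecast that the transition state would be central holds: judged by how far the bond changes have come, the transition state is central.

What does the ring look like just beyond the top? The thing to watch is again the pair of ring bonds, now with the bond from N7 to the carbonyl carbon in view: 49% into the stretch of the path in which the bonds change, the electronic energy at B3LYP-D3(BJ)/def2-SVP in the gas phase stands at 30.0 kcal/mol above the minimum at the reactant end of the path; N7-C9 is 1.59 Å long (bond order 0.69), C1-O4 is 2.15 Å long (0.20).

Do the two bonds go one after the other? In the calculation C1-O4 is half changed at 36% of the stretch of the path in which the bonds change, and N7-C9 is half changed at 57% of that stretch. Turning to the sequence: the blind forecast that C1-O4 would change before N7-C9 along the path holds: along the path C1-O4 changes before N7-C9.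

One question remains, the shape of the path as a whole. The forecast that the path would run in two stages does not hold: the path has a single stage.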